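Faced with `Br[C:3]#[C:9][CH2:2][O:5][CH:1]=[CH2:7]>>Br[C:3]([CH2:7][CH:1]=[O:5])=[C:9]=[CH2:2]`, the forecaster reasoned that the six atoms from C3 round to C7 would reorganise in one cyclic motion. The step drawn here, read from left to right, is a propargyl Claisen-type [3,3]-sigmatropic rearrangement to an allene.

The drawing can be read atom by atom. C3 bears the bromine and is triply bonded to C9. C9 is joined to the methylene carbon C2, C2 to O5, and O5 to C1, which carries a double bond to the terminal carbon C7. C7-C3 forms and O5-C2 breaks. C1-O5 rises to a double bond, C7-C1 drops to a single bond and C2-C9 rises to a double bond, while C9 ends in the allene with double bonds to both C2 and C3.

The forecaster reasoned that the alkyne part would raise the barrier somewhat over the all-carbon parent, since a carbon of the triple bond would have to bend and the allene would carry a cost of its own. It expected the new carbonyl group to offset part of that cost. The forecaster judged that the bromine on C3 would barely move the barrier. The forecaster inferred a single figure for the barrier from these points. Turning to the geometry, it expected C7-C3 to be long at the transition state and O5-C2 to be clearly stretched from its starting length. It pictured both bonds at a midway stage and the triple bond as only starting to bend. The forecaster concluded that the transition state would be central.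

What remains is to set these expectations beside the calculation. The level is M06-2X/def2-TZVP//B3LYP-D3(BJ)/def2-SVP in the gas phase, the energies are given in electronic energy and a barrier is counted from the minimum at the reactant end of the path, unless something else is named. For the climb to the saddle point, the calculation gives a 33.4 kcal/mol barrier above the minimum at the reactant end of the path, in electronic energy at M06-2X/def2-TZVP//B3LYP-D3(BJ)/def2-SVP in the gas phase. The blind forecast of 31.0 kcal/mol for the barrier in electronic energy above the minimum at the reactant end of the path at M06-2X/def2-TZVP//B3LYP-D3(BJ)/def2-SVP in the gas phase came out 2.4 kcal/mol too low. For the whole step there is a reaction energy that comes to -22.1 kcal/mol between the minima at the two ends of the path, in electronic energy at M06-2X/def2-TZVP//B3LYP-D3(BJ)/def2-SVP in the gas phase.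

The geometry of the saddle point comes next, beginning with the new carbon-carbon bond. The finished bond has C7-C3 at 1.51 Å at the product end of the path, and the optimised saddle point has C7-C3 at 2.03 Å at the transition state. The forecast of 2.22 Å for C7-C3 came out 0.19 Å too long. The carbon-oxygen bond starts from O5-C2 at 1.42 Å at the reactant end of the path and stands at O5-C2 at 1.59 Å at the transition state. On this second bond, the forecast of 1.92 Å for O5-C2 came out 0.33 Å too long.

Lengths alone leave open how far each bond has come, and that question is one for the electronic structure. Here the bond orders are of Wiberg's kind, in the IAO basis and the charges are IAO charges, at B3LYP-D3(BJ)/def2-SVP. The two bonds named in the drawing have a bond order of 0.43 for C7-C3 at the transition state and a bond order of 0.71 for O5-C2. On the side of the oxygen, the saddle point has a bond order of 1.29 for C1-O5 and a bond order of 1.46 for C7-C1. On the side of the triple bond, a bond order of 2.31 for C9-C3 stands beside a bond order of 1.22 for C2-C9.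

The charges can be read atom by atom as well. At the carbon bearing the bromine, the calculation has C3 with a charge of -0.18 e at the reactant end of the path and C3 with a charge of -0.14 e at the transition state. The other end of the new bond has C7 with a charge of -0.39 e at the reactant end of the path and C7 with a charge of -0.32 e at the transition state.

The motion across the saddle point offers a further view of the same two bonds. The calculation finds a single imaginary frequency of 496i cm-1. C7-C3 makes up 83% of the stretching of the two forming and breaking bonds in the imaginary mode, and O5-C2 makes up 17% of the stretching of the two forming and breaking bonds in the imaginary mode.

The progress of each bond can now be stated. C7-C3 stands at 42% of its change in bond order at the transition state, and O5-C2 stands at 25% of its change in bond order. C7-C3 is further along than O5-C2 at the transition state, and the pair has a synchronicity of 0.74 at the transition state. On average the two forming and breaking bonds stand at 34% of their change in bond order at the transition state. As for the look of the transition state, the blind forecast that the transition state would be central does not hold: the transition state is early.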